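Reading the drawing first. The starting material is a six-membered unsaturated lactone, `O=[C:3]1[O:9][CH2:7][CH:2]=[CH:1][C@H:4]1c1ccncc1`. Going round the ring: C4, C3, O9, C7, C2, C1 and back to C4. C4 is the one substituted ring carbon. It carries the pyridyl group, joined at the ring carbon opposite the pyridine nitrogen, along with one hydrogen. Its ring neighbours are the carbonyl carbon C3 and the alkene carbon C1. C3 holds the carbonyl oxygen and the ring oxygen O9. O9 leads to C7, a plain methylene, and C7 leads to C2, which is double-bonded to C1.

Both paths do the same bond work. C4-C3 breaks and C7-O9 breaks, and C3 leaves with O9 and the carbonyl oxygen as carbon dioxide. O9-C3 rises to a double bond in that molecule. In the remaining chain, C4-C1 rises to a double bond, C2-C7 rises to a double bond and C1-C2 drops to a single bond. That leaves a diene with the pyridyl group on C4.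

The fork lies in the name of the new alkene at C4 and C1. The two drawn reactants, `O=[C:3]1[O:9][CH2:7][CH:2]=[CH:1][C@H:4]1c1ccncc1` and `O=[C:3]1[O:9][CH2:7][CH:2]=[CH:1][C@@H:4]1c1ccncc1`, are mirror images, but the handedness drawn at C4 is arbitrary, and either enantiomer can take either path. The Z-alkene path is `O=[C:3]1[O:9][CH2:7][CH:2]=[CH:1][C@H:4]1c1ccncc1>>O=[C:3]=[O:9].c1cc(/[CH:4]=[CH:1]\[CH:2]=[CH2:7])ccn1`. The E-alkene path is `O=[C:3]1[O:9][CH2:7][CH:2]=[CH:1][C@@H:4]1c1ccncc1>>O=[C:3]=[O:9].c1cc(/[CH:4]=[CH:1]/[CH:2]=[CH2:7])ccn1`.

The forecaster pictured a boat-shaped transition state with the pyridyl group in one of two positions. To the forecaster an outward pyridyl would end up trans to the C1-C2 chain and give the E diene. An inward pyridyl would sit over the folding ring near the C7 hydrogens and O9 and would end up cis to the chain. The forecaster argued that this inward position would add a penalty in the transition state itself. It reasoned that the transition state would also feel the diene it was becoming. The Z diene should twist its pyridine ring out of conjugation, while the E diene should lie flat. The forecaster expected that the E-alkene path would have the lower barrier, and it guessed a size for the gap between the two.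

For the energies, what follows is electronic energy at ωB97M-V/def2-TZVP on geometries from B3LYP-D3(BJ)/def2-SVP in the gas phase wherever nothing else is named, with each barrier counted from the reactant at its lowest located minimum. On the ordering of the two paths, the blind forecast that the E-alkene path would have the lower barrier holds: the barrier in electronic energy above the reactant at its lowest located minimum at ωB97M-V/def2-TZVP//B3LYP-D3(BJ)/def2-SVP in the gas phase on the E-alkene path, 43.4 kcal/mol, is lower than that on the Z-alkene path, 47.4 kcal/mol. The blind forecast of 3.0 kcal/mol for the gap by which the E-alkene path would lie below the other, both barriers taken in electronic energy above the reactant at its lowest located minimum at ωB97M-V/def2-TZVP//B3LYP-D3(BJ)/def2-SVP in the gas phase, came out 1.0 kcal/mol too small, which counts as a hit.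

In the calculation, the barrier in electronic energy above the reactant at its lowest located minimum at ωB97M-V/def2-TZVP//B3LYP-D3(BJ)/def2-SVP in the gas phase of the Z-alkene path lies 4.0 kcal/mol above that of the E-alkene path. The E-alkene path is favoured over the Z-alkene path, of the paths computed. Turning to the product ends of the two paths, the reaction energy in electronic energy between the separate, relaxed molecules of the two sides at ωB97M-V/def2-TZVP//B3LYP-D3(BJ)/def2-SVP in the gas phase on the Z-alkene path, -1.2 kcal/mol, is higher than that on the E-alkene path, -3.5 kcal/mol.

Now the saddle points themselves. The bond orders are of Wiberg's kind, in the IAO basis and the charges are IAO charges, at B3LYP-D3(BJ)/def2-SVP. The transition state is central in both paths. Of the two bonds that break, which has gone further? C7-O9 is further along than C4-C3 at the E-alkene transition state, and at the Z-alkene transition state, C4-C3 is less advanced than C7-O9. How evenly the bonds change is the next question, and the synchronicity at the E-alkene transition state, 0.83, is larger than that at the Z-alkene transition state, 0.76. On the remaining measures, the two paths are about the same in the mean share of their change in bond order that the two breaking bonds have made, the charge on C4, the charge on C7, the charge on O9 and the charge on C3, all at the transition state. One further comparison of the two paths: the barrier in electronic energy above the reactant at its lowest located minimum at B3LYP-D3(BJ)/def2-SVP in the gas phase on the Z-alkene path, 41.1 kcal/mol, is higher than that on the E-alkene path, 37.8 kcal/mol.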